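Which bonds have to be made and broken in `[cH:8]1[cH:1][n:9][n:6][cH:7][n:4]1.CS[CH:2]=[CH2:10]>>CS[C@@H:2]1[C@@H:1]2[CH:8]=[N:4][C@@H:7]([N:6]=[N:9]2)[CH2:10]1`?

As drawn, from left to right, this step is a Diels-Alder reaction of an azine with an alkene. Two bonds form, C1-C2 and C7-C10, and no atom leaves its partner. On the left stand two molecules. The first, `[cH:8]1[cH:1][n:9][n:6][cH:7][n:4]1`, is a triazine, a six-membered ring of three carbons and three nitrogens. C1 and C7 are its reacting carbons, each carrying one hydrogen; N9 and N6 lie between them on one side of the ring, C8 and N4 on the other. The second, `[CH2:10]=[CH:2]SC`, is methyl vinyl sulfide. Its C2 carries the methylthio group through sulfur and has one hydrogen, while C10 is a methylene end. C2-C10 drops from a double to a single bond. On the right stands one molecule, the bicycle `CS[C@H:2]1[CH2:10][C@H:7]2[N:4]=[CH:8][C@@H:1]1[N:9]=[N:6]2`, in which the bridgeheads C1 and C7 are linked by three bridges of two atoms each: C8 and N4, N9 and N6, C2 and C10. N9-N6 rises to a double bond, and so does C8-N4. C1-N9, N6-C7, C8-C1 and C7-N4 each drop to a single bond. C1, C2 and C7 are drawn as stereocentres.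

One set of geometries, optimised at B3LYP-D3(BJ)/def2-SVP, serves both levels; reaction energies are differences between the separate, relaxed molecules of the two sides; electronic energies in the gas phase are used throughout. From B3LYP-D3(BJ)/def2-SVP to ωB97M-V/def2-TZVP this step's reaction energy goes from -13.1 kcal/mol to -16.5 kcal/mol: the reaction energy shifts by -3.4 kcal/mol. Within the class, over 586 counted steps, the same change of level shifts the reaction energy by -3.8 kcal/mol in the median, by -5.1 kcal/mol to -2.7 kcal/mol in eight of ten; among those counted, this step lies inside that span. For a further step in this class, the class's rule gives its reaction energy at ωB97M-V/def2-TZVP as the one at B3LYP-D3(BJ)/def2-SVP less 3.8 kcal/mol, allowing 1.3 kcal/mol (how far the span above reaches from its median); the margin is on the shift between the two levels alone, not on how accurate either level is. Worked on this step, -13.1 kcal/mol less 3.8 kcal/mol makes -16.9 kcal/mol; the calculation at ωB97M-V/def2-TZVP has -16.5 kcal/mol; 0.4 kcal/mol apart, inside the margin.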